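Let us begin at the reactant end of the path, where you have the two partners with every drawn bond still in place. Here is the step as drawn: `O=C1CC[N+:4](=[CH2:5])[N-:2]1.C/[CH:3]=[CH:7]\[N+](=O)[O-]>>C[C@@H:3]1[N:2]2C(=O)CC[N:4]2[CH2:5][C@@H:7]1[N+](=O)[O-]`. Read the left side with me. The left-hand partner is a five-membered ring holding two neighbouring nitrogens, a carbonyl group and two methylene carbons. N4 carries the formal positive charge and a double bond out of the ring to the carbon C5. N2 carries the formal negative charge and stands between N4 and the carbonyl carbon. The partner beside it is an open-chain alkene whose double bond joins C3 to C7. C3 bears a methyl group and C7 bears a nitro group.

Now you read the right side. Two bonds form: C5-C7 and N2-C3. C5-N4 drops to a single bond, and C7-C3 drops to a single bond. The drawn charges on N4 and N2 are gone. The product has two five-membered rings that share a nitrogen-nitrogen bond. C3 now carries N2 as well as the methyl group, and C7 carries C5 as well as the nitro group. Both C3 and C7 are drawn as stereocentres. The step drawn here, read from left to right, is a 1,3-dipolar cycloaddition of an azomethine imine to an alkene. The path passes through an endo transition state.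

Two conventions come in here. Unless the sentence names something else, read every energy as electronic energy at B3LYP-D3(BJ)/def2-SVP in the gas phase and every barrier as measured from the complex of the two partners. By bond order is meant the Wiberg bond order in the IAO basis, by charge the IAO charge.

Now look at the pairs that must join, C5 with C7 and N2 with C3. 27% of the way along the stretch of the path in which the bonds change, the electronic energy at B3LYP-D3(BJ)/def2-SVP in the gas phase lies 9.4 kcal/mol above the complex of the two partners; C5-C7 measures 2.53 Å (bond order 0.11), N2-C3 measures 2.36 Å (0.16).

Where does the transition state lie? 50% of the stretch of the path in which the bonds change lies before the transition state. And how far have the bond changes come there? Judged by how far the bond changes have come at the transition state, 38% on average (under 40% early, over 60% late), the transition state is early; the per cent of the stretch says where it lies on the way, which is another measure. How high does the path stand at that saddle point? The calculation gives a barrier of 13.9 kcal/mol at B3LYP-D3(BJ)/def2-SVP in the gas phase, in electronic energy, above the complex of the two partners. Beside it stands a barrier of 16.5 kcal/mol at ωB97M-V/def2-TZVP//B3LYP-D3(BJ)/def2-SVP in the gas phase, in electronic energy, above the complex of the two partners. The path runs in one stage.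

How do C5 with C7 and N2 with C3 stand past the saddle point? 98% of the way along the stretch of the path in which the bonds change, the electronic energy at B3LYP-D3(BJ)/def2-SVP in the gas phase lies 17.8 kcal/mol below the complex of the two partners; C5-C7 measures 1.57 Å (bond order 0.95), N2-C3 measures 1.52 Å (0.92). The path goes on beyond the point at 98% of that stretch: the energy there is still 10.8 kcal/mol above the minimum at the product end of the path. Over the whole step the calculation finds a reaction energy of -28.6 kcal/mol at B3LYP-D3(BJ)/def2-SVP in the gas phase, in electronic energy, between the minima at the two ends of the path.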